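Two bonds to make in `CC[C:1]#[N+:5][CH2-:7].C[C:9]#[C:2]c1ccc(Br)cc1>>CC[C:1]1=[N:5][CH2:7][C:2](c2ccc(Br)cc2)=[C:9]1C`, C1-C9 and C7-C2, and none to break outright. As drawn, from left to right, this step is a 1,3-dipolar cycloaddition of a nitrile ylide to an alkyne. The ylide `CC[C:1]#[N+:5][CH2-:7]` is a chain of three heavy atoms: C1, N5, C7. C1 carries an ethyl group and is triple-bonded to N5, the atom with the formal positive charge. N5 is singly bonded to C7, a methylene end with two hydrogens and the formal negative charge. The alkyne `C[C:9]#[C:2]c1ccc(Br)cc1` has its triple bond between C9 and C2. C9 carries a methyl group; C2 carries a phenyl ring with bromine para to the alkyne. Note for later me: read the pairing off the labels. The ethyl-bearing end of the ylide, C1, meets the methyl-bearing alkyne carbon, C9. The methylene end, C7, meets the aryl-bearing alkyne carbon, C2. The product `CC[C:1]1=[N:5][CH2:7][C:2](c2ccc(Br)cc2)=[C:9]1C` has a new five-membered ring made of C1, N5, C7, C2 and C9, with no formal charges left. C1 keeps its ethyl group and now bears a double bond to N5 and the new bond to C9. C7 is a neutral methylene between N5 and C2. C9-C2, a triple bond in the alkyne, is a double bond in the ring. Counted from the complex of the two partners: electronic energies, gas phase, geometries from B3LYP-D3(BJ)/def2-SVP throughout. Between B3LYP-D3(BJ)/def2-SVP and ωB97M-V/def2-TZVP this step's barrier moves by +1.6 kcal/mol: from 13.2 kcal/mol to 14.8 kcal/mol. In its class 61 steps are computed alike, median move +1.2 kcal/mol; eight of ten moves range from +0.5 kcal/mol to +1.9 kcal/mol: this step lies inside that span. Take what B3LYP-D3(BJ)/def2-SVP gives for the barrier of a next step computed alike, add the class's median, and the result estimates the ωB97M-V/def2-TZVP barrier within an allowance of 0.7 kcal/mol: the sum lay that near in eight of ten or more of the steps counted. If nothing is added, this step's barrier at B3LYP-D3(BJ)/def2-SVP is 1.6 kcal/mol off the one at ωB97M-V/def2-TZVP; the sum with the median is 14.4 kcal/mol, 0.4 kcal/mol the distance left: within the allowance. This step belongs to the 61 steps counted.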